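The ether `c1[cH:5][c:6]([O:2][CH2:11][CH:10]=[CH2:9])[c:1](C2CCC2)[cH:12][cH:7]1` carries its allyl chain on the oxygen O2, which is bonded to the ring carbon C6. The ring carbon C1, a neighbour of C6, bears a cyclobutyl group and no hydrogen, while C5, the other neighbour of C6, bears a hydrogen. In the chain, C11 is the methylene attached to O2, C10 is the middle carbon and C9 is the methylene end of the double bond. The product as drawn is `C1=[CH:5][C:6](=[O:2])[C@@:1](C2CCC2)([CH2:9][CH:10]=[CH2:11])[CH:12]=[CH:7]1`. The step drawn here, read from left to right, is a Claisen-type [3,3]-sigmatropic rearrangement of an allyl vinyl or allyl aryl ether, sulfide or amine.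

Comparing the two drawings, C1-C9 forms and O2-C11 breaks. C6-O2 rises to a double bond, C11-C10 rises to a double bond and C10-C9 drops to a single bond. In the ring, C1-C6, C12-C1 and C6-C5 each drop to a single bond, and C7-C12 rises to a double bond. In the product, C1 has four carbon neighbours. How high is the saddle point between these two structures? From which starting point is that height counted, and what becomes of the number when the level of theory changes on unchanged geometries? Where does the step end in energy?

Unless something else is named, an energy here is an electronic energy at ωB97M-V/def2-TZVP on geometries from B3LYP-D3(BJ)/def2-SVP in the gas phase and a barrier is counted from the reactant at its lowest located minimum. The step faces a barrier that comes to 39.0 kcal/mol in electronic energy above the reactant at its lowest located minimum at ωB97M-V/def2-TZVP//B3LYP-D3(BJ)/def2-SVP in the gas phase. A second starting point is the minimum that the path itself reaches on the reactant side. From there the step has a barrier that comes to 37.5 kcal/mol in electronic energy above the minimum at the reactant end of the path at ωB97M-V/def2-TZVP//B3LYP-D3(BJ)/def2-SVP in the gas phase. Both numbers belong to one saddle point, and the zero is what differs.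

Now the geometries stay as they are and the level of theory is varied. With the saddle point and the minima on both sides kept as optimised at B3LYP-D3(BJ)/def2-SVP, the barrier in electronic energy above the reactant at its lowest located minimum in the gas phase comes to 32.8 kcal/mol at B3LYP-D3(BJ)/def2-SVP, 37.1 kcal/mol at B3LYP/6-31G(d), 31.1 kcal/mol at B3LYP-D3(BJ)/6-31G(d), 37.1 kcal/mol at ωB97X-D/6-311+G(d,p) and 39.0 kcal/mol at ωB97M-V/def2-TZVP. Each shift can also be read against the level on which the geometries were optimised. Taking that reference, in electronic energy in the gas phase, the change from B3LYP-D3(BJ)/def2-SVP to B3LYP/6-31G(d)//B3LYP-D3(BJ)/def2-SVP raises the barrier, counted from the reactant at its lowest located minimum, by 4.3 kcal/mol. Likewise, in electronic energy in the gas phase, the change from B3LYP-D3(BJ)/def2-SVP to ωB97X-D/6-311+G(d,p)//B3LYP-D3(BJ)/def2-SVP raises the barrier, counted from the reactant at its lowest located minimum, by 4.3 kcal/mol. By contrast, in electronic energy in the gas phase, the change from B3LYP-D3(BJ)/def2-SVP to B3LYP-D3(BJ)/6-31G(d)//B3LYP-D3(BJ)/def2-SVP lowers the barrier, counted from the reactant at its lowest located minimum, by 1.7 kcal/mol.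

The path ends with a reaction energy that comes to 11.4 kcal/mol in electronic energy between the minima at the two ends of the path at B3LYP-D3(BJ)/def2-SVP in the gas phase. The step closes with a reaction energy that comes to 9.6 kcal/mol in electronic energy between the minima at the two ends of the path at ωB97M-V/def2-TZVP//B3LYP-D3(BJ)/def2-SVP in the gas phase.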